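In `CS(=O)(=O)[N:7]=[N+:5]=[N-:4].C/[CH:9]=[CH:3]/OC(F)(F)F>>CS(=O)(=O)[N:7]1[N:5]=[N:4][C@H:9](C)[C@H:3]1OC(F)(F)F`, a methylsulfonyl group sits on N7, the azide nitrogen that bonds to C3 in the product, and the azide chain continues through N5 to the terminal N4. On the alkene, C3 bears the oxygen of the trifluoromethoxy group and C9 bears a methyl group. The step drawn here, read from left to right, is a 1,3-dipolar cycloaddition of an azide to an alkene. Two bonds form, N7-C3 and N4-C9, and the product ring contains five atoms: N7, N5, N4, C9 and C3. C3-C9 drops to a single bond, and N7-N5 drops to a single bond as well.

How high does the saddle point on this path lie? Which kind of energy does that height refer to, and from which starting point is it counted? Unless something else is named, an energy here is an electronic energy at ωB97M-V/def2-TZVP on geometries from B3LYP-D3(BJ)/def2-SVP in the gas phase and a barrier is counted from the separated molecules. The reference figure for this discussion is a 21.7 kcal/mol barrier at ωB97M-V/def2-TZVP//B3LYP-D3(BJ)/def2-SVP in the gas phase, in electronic energy, above the separated molecules.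

The first correction to the bare electronic energy is vibrational, and it leaves a 23.0 kcal/mol barrier at ωB97M-V/def2-TZVP//B3LYP-D3(BJ)/def2-SVP in the gas phase, in electronic energy with zero-point energy, above the separated molecules. Next comes a 22.3 kcal/mol barrier at ωB97M-V/def2-TZVP//B3LYP-D3(BJ)/def2-SVP in the gas phase, in enthalpy, above the separated molecules. The free energy of activation is the difference in Gibbs free energy between the transition state and the starting state, the quantity that enters the rate constant of transition state theory. The calculation arrives here at a 37.1 kcal/mol barrier at ωB97M-V/def2-TZVP//B3LYP-D3(BJ)/def2-SVP in the gas phase, in free energy (harmonic, 1 atm), above the separated molecules. A separate treatment of the low modes gives a 37.5 kcal/mol barrier at ωB97M-V/def2-TZVP//B3LYP-D3(BJ)/def2-SVP in the gas phase, in free energy (low modes after Grimme, 1 atm), above the separated molecules. The standard state is the remaining variable, and here the calculation yields a 35.2 kcal/mol barrier at ωB97M-V/def2-TZVP//B3LYP-D3(BJ)/def2-SVP in the gas phase, in free energy (harmonic, 1 M), above the separated molecules and a 35.6 kcal/mol barrier at ωB97M-V/def2-TZVP//B3LYP-D3(BJ)/def2-SVP in the gas phase, in free energy (low modes after Grimme, 1 M), above the separated molecules.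

All of these count from the separated molecules. The two partners also form a complex, and that minimum is a second starting point. From it the saddle point stands at a 26.0 kcal/mol barrier at ωB97M-V/def2-TZVP//B3LYP-D3(BJ)/def2-SVP in the gas phase, in electronic energy, above the complex of the two partners. The free-energy counterpart is a 28.0 kcal/mol barrier at ωB97M-V/def2-TZVP//B3LYP-D3(BJ)/def2-SVP in the gas phase, in free energy (low modes after Grimme, 1 atm), above the complex of the two partners. How far apart do the two zeros lie? Counted from the complex of the two partners the barrier in electronic energy at B3LYP-D3(BJ)/def2-SVP in the gas phase is 6.9 kcal/mol higher than counted from the separated molecules. The depth of the complex is no sharp number here: in a double-zeta basis close partners borrow each other's basis functions, and that lowers both the complex and the transition state by a few kcal/mol against the separated molecules.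

Where does the step lead? The step has a reaction energy of -21.9 kcal/mol at B3LYP-D3(BJ)/def2-SVP in the gas phase, in electronic energy, between the minima at the two ends of the path. The path also shows a reaction energy of -26.3 kcal/mol at ωB97M-V/def2-TZVP//B3LYP-D3(BJ)/def2-SVP in the gas phase, in electronic energy, between the minima at the two ends of the path.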